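Start from the drawn reactant, `[H]/N=C(/N)[CH:3]([O:6]C)[CH:8]=[C:2]=O`. C3 is a saturated carbon that bears three groups: the amidine carbon, the methoxy oxygen O6 and the vinylic carbon C8. C8 is joined by a double bond to C2, and C2 carries a terminal oxygen by a second double bond, so C8, C2 and that oxygen make up a ketene unit. O6 carries a methyl group on its other side.

What does the product ask for? In `[H]/N=C(N)\[CH:3]=[CH:8]/[C:2](=O)[O:6]C` the methoxy group sits on C2, which is now the carbonyl carbon of a methyl ester. C2-O6 forms and C3-O6 breaks. In the drawing C2-C8 drops to a single bond and C8-C3 rises to a double bond. The reacting atoms O6, C3, C8 and C2 form a ring of four atoms at the transition state.

How would this run, judged from the structures alone? The forecaster reasoned that the ketene carbon should accept the nearby ether oxygen readily. It reasoned, mistakenly, that the amidine group would take up positive character arising at C3 as the oxygen leaves; an amidine attached through its carbon is in fact electron-withdrawing. With that supposed help and the gain in conjugation, the barrier was expected to be moderate for a four-centred shift. The forecaster expected the new bond to oxygen to change before the old one, within one continuous motion that would have no intermediate. The forecaster thought that the downhill energy would be offset by the cost of the four-centred arrangement, so the transition state should lie in the middle of the path.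

Two conventions are needed for the path. For the energies, what follows is electronic energy at B3LYP-D3(BJ)/def2-SVP in the gas phase wherever nothing else is named, with each barrier counted from the minimum at the reactant end of the path. For the bonds, the bond orders are of Wiberg's kind, in the IAO basis and the charges are IAO charges.

Where do the two bonds to O6 stand at the reactant end of the stretch? In the calculation, at 1% of the stretch of the path in which the bonds change the electronic energy at B3LYP-D3(BJ)/def2-SVP in the gas phase is 13.5 kcal/mol above the minimum at the reactant end of the path, with C2-O6 at 2.14 Å (bond order 0.11), C3-O6 at 1.44 Å (0.91).

How high is the top? The optimised saddle point stands for a 42.8 kcal/mol barrier in electronic energy above the minimum at the reactant end of the path at B3LYP-D3(BJ)/def2-SVP in the gas phase. Beside it, a single-point energy on the same geometry yields a 46.3 kcal/mol barrier in electronic energy above the minimum at the reactant end of the path at ωB97M-V/def2-TZVP//B3LYP-D3(BJ)/def2-SVP in the gas phase. On the height, the blind forecast of 22.0 kcal/mol for the barrier in electronic energy above the minimum at the reactant end of the path at B3LYP-D3(BJ)/def2-SVP in the gas phase was 20.8 kcal/mol too low.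

Where along the stretch is that top? The transition state lies at 37% of the stretch of the path in which the bonds change. The blind forecast that the transition state would be central holds: judged by how far the bond changes have come, the transition state is central.

What of the sequence of the two bonds to O6? C2-O6 reaches half of its change at 32% of the stretch of the path in which the bonds change, and C3-O6 reaches half of its change at 36% of that stretch. At the transition state, C2-O6 and C3-O6 are about equally far along. The blind forecast that C2-O6 would change before C3-O6 along the path stays open: the calculation does not settle it.

Is there any resting place on the way? As to the number of stages, the forecast that the path would run in one stage holds: the path runs in one stage.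

The last thing to look at is O6 beyond the top, toward the ester. There, at 76% of the stretch of the path in which the bonds change the electronic energy at B3LYP-D3(BJ)/def2-SVP in the gas phase is 0.4 kcal/mol above the minimum at the reactant end of the path, with C2-O6 at 1.37 Å (bond order 0.97), C3-O6 at 2.62 Å (0.01).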